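How far along its path does the saddle point of this step lie, `C/[N+:3]([CH2-:8])=[CH:6]\C#N.CC[C:2]#[CH:4]>>CC[C:2]1=[CH:4][CH2:8][N:3](C)[C@@H:6]1C#N`, and where does that stand among steps of its kind?

Let us start with the bonds that have to be made, because they tell us what the step is. Two bonds form: C6-C2 and C8-C4. No bond breaks outright. As drawn, from left to right, this step is a 1,3-dipolar cycloaddition of an azomethine ylide to an alkyne.

Now take the molecules one at a time. The azomethine ylide `C/[N+:3]([CH2-:8])=[CH:6]\C#N` offers a chain of three atoms: C8, N3 and C6. N3 stands in the middle of that chain, carries a formal plus charge and bears a methyl group. C8 is a methylene end with a formal minus charge. C6 is the other end of the chain, and it carries one hydrogen and a cyano group.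

The alkyne `CC[C:2]#[CH:4]` offers its two triply bonded carbons. C2 is the inner carbon and bears an ethyl group. C4 is the terminal carbon and bears one hydrogen.

So each partner brings two reacting ends, and the ends pair up in a definite way. C6 of the ylide joins C2 of the alkyne, and C8 of the ylide joins C4 of the alkyne. As that happens, the C2-C4 bond drops to a double bond and the N3-C6 bond drops to a single bond. The C8-N3 bond stands as a single line on both sides of the arrow, so the drawing alone gives it no word of change.

Next, look at what comes out. The product `CC[C:2]1=[CH:4][CH2:8][N:3](C)[C@@H:6]1C#N` is one molecule, made from the two partners. It holds a five-membered ring with one nitrogen and one carbon-carbon double bond.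

Walk round that ring and you meet C2, C4, C8, N3 and C6, and then C2 again. The ethyl group stays on C2, which is now a ring carbon of the double bond. C4 keeps its hydrogen and is the other carbon of that double bond. The methyl group stays on N3, which no longer carries a formal charge. C6 keeps its hydrogen and its cyano group, and it is drawn as a stereocentre with a definite configuration.

Across the new bonds, then, the cyano-bearing C6 meets the ethyl-bearing C2, and the methylene C8 meets the hydrogen-bearing C4.

A bond's progress is the share made of its change in Wiberg bond order from end to end of the path; the energies, electronic, in the gas phase, at B3LYP-D3(BJ)/def2-SVP, count from the complex of the two partners. 6.7 kcal/mol up to the saddle point, -66.6 kcal/mol from end to end of the path. At the saddle point C6-C2 measures 2.51 Å (bond order 0.19) and C8-C4 measures 2.34 Å (bond order 0.26). 23%: so far, on the mean, the two forming bonds have come at the saddle point; over 123 steps of the class, computed alike, the median is 21%, and the middle eight tenths run from 15% to 23%: this step lies at the upper edge of that span. Of these steps the half with a reaction energy of -67.2 kcal/mol or under has its saddle points at a median of 19%, the other half at 22%: in this class the bonds have come less far at the saddle points of the more downhill steps; this step is of the less downhill half. Three classes, computed alike and ordered by their median reaction energies, each with that median and, behind it, the median of how far the bonds have come at its saddle points: this step's own class, 123 steps: -67.2 kcal/mol, 21%; 299 steps of the kind a 1,3-dipolar cycloaddition of a sulfine (a thiocarbonyl oxide) to an alkene: -30.6 kcal/mol, 37%; 32 steps of the kind a [2+2] cycloreversion of a cyclobutanone to a ketene and an alkene: +22.7 kcal/mol, 52%. At the more reliable ωB97M-V/def2-TZVP the median reaction energy for the 1,3-dipolar cycloaddition of a sulfine to an alkene would be about -27 kcal/mol in place of -30.6 kcal/mol.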